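How high is the barrier in this reaction, and how long are the two new bonds at the saddle point: `[CH:7](=[CH:3]\C(=O)N1C(=O)C=CCC1)/c1c(cccc1)-c1nc[nH]c1.[CH:8]1=[CH:4][CH:9]=[CH:5]C1>>c1cc(-c2c[nH]cn2)c([C@H:7]2[C@H:8]3[CH:4]=[CH:9][C@@H:5]([C@@H:3]2C(N2CCC=CC2=O)=O)C3)cc1`?

The forecaster reasoned that the cyclopentadiene would add across the alkene of the substrate in a single step. The forecaster was given the structures, the changing bonds, the method and what was asked, but no number. It reasoned that the acyl group on C3 would activate the alkene. The forecaster argued that the lactam nitrogen would share its lone pair with the ring carbonyl, so the exocyclic carbonyl should be a stronger acceptor than an ordinary ester or amide. That should lower the barrier. Against this, the aryl group on C7 should raise the barrier, and the forecaster reasoned that its conjugation would be lost on reaction. The forecaster judged that dispersion contact between the two molecules would lower the electronic energy of the transition state. It thought that a polar attraction from the imidazole hydrogen might add to this. The forecaster reasoned that only electronic energy would count, with no entropy penalty. From that balance it guessed a figure for the barrier.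

For the two new bonds, the forecaster expected an uneven transition state. It reasoned that C7 would be the electrophilic end of the polarized alkene, so C7-C8 should be the shorter bond. It expected charge to build up on the C3 side. It expected the aryl group on C7 to temper this difference. From there it guessed a length for each of the two bonds.

The drawing shows a Diels-Alder reaction.

C7-C8 and C3-C5 are the two new bonds. From the drawn structures, C3-C7, C8-C4 and C9-C5 each drop to a single bond, and C4-C9 turns into a double bond.

What is the barrier, then?

The neural network potential OrbMol v2 provided the energies and coordinates. The potential was trained to match ωB97M-V/def2-TZVPD. Geometries and energies both include a correction from a small network trained on related steps at the potential's target DFT level.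

The measure is gas-phase electronic energy, from the separated molecules.

The calculation comes to a 10.6 kcal/mol barrier. One initial conformer lies behind the barrier.

The blind forecast of 13.0 kcal/mol for the barrier lay 2.4 kcal/mol too high.

The step as a whole has a reaction energy of -29.2 kcal/mol between the isolated, relaxed molecules of both sides.

Now for the structure of the saddle point itself. Wiberg bond orders and charges stem from GFN2-xTB. The old double bonds show C3-C7 with a bond order of 1.40 at the transition state and C8-C4 with a bond order of 1.43. The remaining diene bonds give C4-C9 with a bond order of 1.41 and C9-C5 with a bond order of 1.47. The new bonds appear as C7-C8 with a bond order of 0.36 and C3-C5 with a bond order of 0.28.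

What about the lengths? The finished bonds give C7-C8 measuring 1.56 Å at the path's product end and a C3-C5 distance of 1.56 Å at the path's end.

The computed saddle point has C7-C8 measuring 2.13 Å in the transition structure.

The forecast of 2.13 Å for C7-C8 was right to the printed digit.

For the other new bond, the same structure has C3-C5 at 2.26 Å in the transition structure.

The forecast of 2.42 Å for C3-C5 proved 0.16 Å too long. The carbonyl group on the alkene lies away from the diene (exo), and the other approach is not told here.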